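The trifluoromethyl member: `FC(F)(F)[C:6]([C:1]1=[C:4]([CH3:7])CCCC1)=[O:3]>>FC(F)(F)/[C:6](=[C:1]1\CCCC[C:4]1=[CH2:7])[OH:3]`. The hydrogen member: `C1CC[C:1]([CH:6]=[O:3])=[C:4]([CH3:7])C1>>C1CC/[C:1](=[CH:6]/[OH:3])[C:4](=[CH2:7])C1`.

The two reactions drawn here belong to one class: read from left to right, each is a [1,5] sigmatropic shift of hydrogen from a methyl group, cis to the carbonyl group, to the oxygen of an enone or enal, giving a dienol.

Both reactions share a six-membered carbon ring in which C1 and C4 are joined by a double bond. C4 carries a methyl group, C7, and H7 is one of its hydrogens; C1 carries the carbonyl carbon C6, which is doubly bonded to O3. In each reaction the H7-C7 bond breaks and the H7-O3 bond forms. Along the chain between these atoms, C7-C4 rises to a double bond, C4-C1 drops to a single bond, C1-C6 rises to a double bond and C6-O3 drops to a single bond. The two reactions differ in one place, the group on C6. In the trifluoromethyl member C6 bears a trifluoromethyl group, and the reactant is an enone; in the hydrogen member C6 bears a hydrogen atom, and the reactant is an enal. As drawn, C6 forms and breaks no bond, although two of its bonds change order, and it stands next to O3, the atom that takes up H7. Each product has C7 as a methylene end on the ring and O3 as a hydroxyl oxygen on C6, beside the trifluoromethyl group in the one member and the hydrogen atom in the other.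

Every barrier below is an electronic energy at B3LYP-D3(BJ)/def2-SVP; the two barriers have the same kind of zero: the reactant at its lowest located minimum; one set of geometries, from the gas phase, serves both media; which barrier is the lower is said only for gaps over 1.0 kcal/mol.

In the gas phase the calculation gives 28.3 kcal/mol for the trifluoromethyl member and 30.2 kcal/mol for the hydrogen member; between the two lies a gap of 1.9 kcal/mol, the trifluoromethyl member being the lower.

The trifluoromethyl member's barrier stands at 28.6 kcal/mol and the hydrogen member's at 31.2 kcal/mol in a conductor-like polarizable continuum model of toluene; the gap is 2.6 kcal/mol, and the lower barrier is the trifluoromethyl member's.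

Going from the gas phase to the conductor-like model of toluene, the barrier of the trifluoromethyl member moves by +0.3 kcal/mol, that of the hydrogen member by +1.0 kcal/mol: the gap (the hydrogen member's barrier less the trifluoromethyl member's) goes from +1.9 kcal/mol to +2.6 kcal/mol and so moves by 0.7 kcal/mol.

With 199 pairs of 138 reactions of this class counted, the sizes of the moves have these medians: 0.6 kcal/mol for a barrier, 0.1 kcal/mol for a gap; for eight of ten gaps the move is 0.3 kcal/mol or less; 77 of the pairs have a gap that is called in the gas phase: in the conductor-like model of toluene the order is kept in 69 of these, turned round in none and too close to call in 8; the class's count takes in this pair too.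

Where a further pair of the class comes in, the gap in the conductor-like model of toluene is usually found within 0.3 kcal/mol of the gap in the gas phase; the barriers themselves move at least twice as far: 0.6 kcal/mol in the median against 0.1 kcal/mol; how true the continuum model is lies outside these numbers.

Worked on this pair: a move of 0.7 kcal/mol, beyond the allowance of 0.3 kcal/mol; the trifluoromethyl member has the lower barrier in the gas phase and in the conductor-like model of toluene alike: the order holds.

How often such an estimate holds was counted on some computed cases of the class; for further cases it may hold less often.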